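`C/[N:9]=[N:1]/[N:8]=[CH2:7]`

Before trusting any number for this reaction, it pays to be clear about what the structures themselves say. Four atoms make up the ring in which everything happens: C7, N8, N1 and N9. In the reactant `C/[N:9]=[N:1]/[N:8]=[CH2:7]` they lie in an open chain. The methylene carbon C7 is doubly bonded to N8, N8 is singly bonded to N1, and N1 is doubly bonded to N9, which carries a methyl group. In the product `C[N:9]1[N:1]=[N:8][CH2:7]1` the two chain ends are joined, so a four-membered ring exists in which N9 still carries its methyl group.

What has to change is read off the drawings. C7-N9 forms. C7-N8 drops to a single bond. N1-N8 rises to a double bond. N1-N9 drops to a single bond. One new bond, then, and three bonds that trade their orders around the ring.

That much is bookkeeping. The open questions are of another kind. How long is the gap between C7 and N9 at a given place on the way, and how much bonding is there across it? What has the molecule paid in energy at that place? Where on the way does the transition state lie? Do the four changes come in one go or in separate portions? And how high is the barrier?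

None of these can be taken up until the terms are fixed. On the bonding side, bond orders are Wiberg bond orders in the IAO basis. On the energy side, energies are given in electronic energy at B3LYP-D3(BJ)/def2-SVP in the gas phase, unless something else is named, and a barrier is counted from the minimum at the reactant end of the path.

Now walk the path from the open chain. The thing to look at is the distance between the two chain ends and the bond order across it. At a place near the reactant end, 24% into the stretch of the path in which the bonds change, the electronic energy at B3LYP-D3(BJ)/def2-SVP in the gas phase stands at 17.9 kcal/mol above the minimum at the reactant end of the path; C7-N9 is 2.28 Å long (bond order 0.14).

A sceptic asks next whether the four changes are spread over separate episodes. On that, along the path the bonds change in one stage. As a marker for the new bond, C7-N9 reaches half of its change at 57% of the stretch of the path in which the bonds change.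

Where is the top? According to the computed path, the transition state comes at 61% of that stretch. There is a second way of asking the same thing, by the bonds themselves: judged by how far the bond changes have come, the transition state is central.

How high is that top? The path's own answer is a barrier of 35.3 kcal/mol in electronic energy above the minimum at the reactant end of the path at B3LYP-D3(BJ)/def2-SVP in the gas phase. One method alone is thin evidence, and a single-point energy on the same geometry yields a barrier of 35.1 kcal/mol in electronic energy above the minimum at the reactant end of the path at ωB97M-V/def2-TZVP//B3LYP-D3(BJ)/def2-SVP in the gas phase.

What remains is the far side of the saddle. The quantities to check are again the length of the ring-closing contact, its bond order, and the energy still held by the molecule. Close to the product end, 96% into the stretch of the path in which the bonds change, the electronic energy at B3LYP-D3(BJ)/def2-SVP in the gas phase stands at 18.1 kcal/mol above the minimum at the reactant end of the path; C7-N9 is 1.61 Å long (bond order 0.93).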